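How high is the barrier when an iridium complex hands a hydride and a proton to a hindered ketone, and what does the top of that climb look like? Here is the step, with a bicyclic hydroxy ketone on the left of the drawing and the iridium amino alkoxide catalyst beside it: `CC1(C)[C@]2(O)CC[C@@](C)(O)[C@H](CO)[C@@]2(C)CC[C:1]1=[O:4].[IrH+:3]<-1<-2<-3<-4<-5([O:2]CC[NH:5]5C)<-[cH]5[cH]4[cH]1[cH]3[cH-]25>>CC1(C)[C@]2(O)CC[C@@](C)(O)[C@H](CO)[C@@]2(C)CC[C@@H:1]1[OH:4].[Ir+:3]<-1<-2<-3<-45(<-[cH]6[cH]4[cH]3[cH-]1[cH]62)[N:5](CC[O:2]5)C`. The source of the geometries and energies is a neural network potential, OrbMol v2. The two molecules lie together as a single complex at the start and at the end, and the whole is neutral, as the charges drawn on the metal and on its ring cancel. What happens here is the reduction of a carbonyl group by an iridium hydride and the amine bound beside it. In the starting complex Ir3 bears cyclopentadienyl and an amino alkoxide. Look at the metal first: an ethylene bridge joins O2 to N5 and closes a chelate ring, N5 carries a methyl group and H5, and H3 sits directly on Ir3. Now look at the other partner. C1 carries O4 and belongs to one ring of the fused carbon frame, beside a carbon with a pair of methyl groups. The far ring holds a hydroxyl group, a methyl group and a hydroxymethyl arm, and these stay as drawn throughout. Which atom takes which hydrogen? As drawn, C1-H3 and O4-H5 form while Ir3-H3 and N5-H5 break. The end drawing also fixes a new stereocentre at C1, where a secondary alcohol now stands.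

The drawing leaves several things open, colleague to colleague. How far has each hydrogen travelled at the top, and do the pair travel in step? What happens to the carbonyl group on the way? Does the chelate ring tighten around the metal?

Start with the hydride. In the reactant form Ir3-H3 is 1.59 Å, at the transition state 1.86 Å. C1-H3 is 1.24 Å in the transition structure and 1.10 Å in the product form. Turn next to the proton. N5-H5 moves from 1.02 Å in the reactant form to 1.20 Å in the transition state. At the saddle point the angle N5-H5-O4 comes to 169°. The hydride still bridges metal and carbon at the saddle point, nearer to carbon, while the proton is on the move. No length is given for O4-H5 at the saddle, where the method is less certain. In the product form O4-H5 is 0.97 Å. For the carbonyl group, the answer is plain. O4-C1 moves from 1.22 Å in the reactant form to 1.33 Å in the transition state and to 1.43 Å in the product form. The chelate ring tells its own story. At the transition state Ir3-N5 reads 2.08 Å; it is 2.14 Å in the reactant form and 1.94 Å in the product form. Ir3-O2 is 2.05 Å in the reactant form, 2.01 Å in the transition state and 1.96 Å in the product form.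

That leaves the energies. OrbMol v2 aims to copy ωB97M-V/def2-TZVPD, and a small network taught at this level on like steps corrected its electronic energies. The electronic energies hold no zero-point energy, while a hydrogen moves in this step. Numbers mean gas-phase electronic energy, counted from the starting form. The climb to the top comes to a barrier of 23.8 kcal/mol. The start is one located arrangement of the partners, in one conformer, which need not be the lowest. The step ends 8.9 kcal/mol above its start. Seen from the alcohol complex, the same summit stands at 14.9 kcal/mol for the reverse step.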